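`[H]/N=[C:2](\[NH:4][C:9](=C)N)[NH:8]C`

Student: What happens to this four-membered-ring shift when the methyl group on C9 is replaced by an amino group?

Tutor: Let us start with the drawn structures. The amino member reacts as `[H]/N=[C:2](\[NH:4][C:9](=C)N)[NH:8]C>>[H]/N=[C:2](\[NH-:4])[N@H+:8](C)[C:9](=C)N`, and the methyl member as `[H]/N=[C:2](\[NH:4][C:9](=C)C)[NH:8]C>>[H]/N=[C:2](\[NH-:4])[N@@H+:8](C)[C:9](=C)C`. In both reactants C9 is a vinylic carbon that carries a terminal methylene end, the nitrogen N4 and the group that varies. N4 is joined to C2, and C2 also holds an imine nitrogen and N8, which bears a methyl group. In the product C9 has moved across the guanidine unit: N8-C9 forms and N4-C9 breaks. N8 then has four substituents and a formal positive charge, while N4 keeps one hydrogen and a formal negative charge. The reacting atoms C2, N4, C9 and N8 make a ring of four atoms at the transition state.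

The varied group sits directly on C9, the atom that takes part in both the forming and the breaking bond. Everything else is identical. That leaves several questions. How high is the barrier in each case? Which of the two bonds at C9 has come further at the saddle point? Where does the step end in energy?

For the energies a convention is needed: what follows is electronic energy at ωB97M-V/def2-TZVP on geometries from B3LYP-D3(BJ)/def2-SVP in the gas phase wherever nothing else is named, with each barrier counted from the minimum at the reactant end of the path. The calculation gives the following for the exchange of the group: from the methyl member to the amino member the barrier in electronic energy above the minimum at the reactant end of the path at ωB97M-V/def2-TZVP//B3LYP-D3(BJ)/def2-SVP in the gas phase goes down by 2.7 kcal/mol, from 65.8 kcal/mol to 63.1 kcal/mol.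

Now the transition states, and here bond orders are Wiberg bond orders in the IAO basis, at B3LYP-D3(BJ)/def2-SVP. The new group stands on C9. The bond to ask about next is N8-C9, set against N4-C9. In the calculation, at the transition state of the amino member, N8-C9 is further along than N4-C9. Turning to the other reactant, at the transition state of the methyl member, N8-C9 is further along than N4-C9. As for the place of the saddle point along the path, the transition state is central in both members. Setting the shares of bond change side by side, the two members are about the same in the mean share of their change in bond order that the two forming and breaking bonds have made, the share of its change in bond order that N8-C9 has made, the share of its change in bond order that N4-C9 has made and the synchronicity, all at the transition state.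

What remains is the end of the step, the charge-separated product. According to the calculation, the reaction energy in electronic energy between the minima at the two ends of the path at ωB97M-V/def2-TZVP//B3LYP-D3(BJ)/def2-SVP in the gas phase for the methyl member, 32.1 kcal/mol, is higher than that for the amino member, 28.0 kcal/mol.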